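`CC(=O)[CH:2]=[N+:7]=[N-:9].COC(=O)C[C:8](C)=[CH2:1]`

Five atoms make up the ring in which the bonds change, C2, N7 and N9 from one partner and C8 and C1 from the other, and the labels in `CC(=O)[CH:2]=[N+:7]=[N-:9].COC(=O)C[C:8](C)=[CH2:1]>>COC(=O)C[C@:8]1(C)[N:9]=[N:7][C@H:2](C(C)=O)[CH2:1]1` mark them. The step drawn here, read from left to right, is a 1,3-dipolar cycloaddition of a diazo compound to an alkene.

Take the diazo partner. C2 carries one hydrogen and an acetyl group, and a double bond joins it to N7, which bears the formal plus charge. N9 ends the chain and bears the formal minus charge. The alkene partner has two different ends. C1 is a plain methylene end, while C8 carries a methyl group and a methylene link to the methyl ester.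

Reading across to the drawn ring, two bonds form: C2-C1 joins the diazo carbon to the methylene end, and N9-C8 joins the nitrogen at the end of the chain to the substituted alkene carbon. In the same step, C2-N7 drops to a single bond, and so does C1-C8. The ring as drawn has a double bond between N7 and N9, and both formal charges are gone. C8 has no hydrogen on it: its four neighbours are N9, C1, the methyl group and the methylene link. C2 keeps its hydrogen and its acetyl group. Both C2 and C8 are stereocentres in the drawn ring. The carbonyl group on C2 takes no part in the bond changes; in the transition state it is s-cis, with its oxygen on the same side of its bond to C2 as the double bond C2-N7.

What the structures leave open is where the top of the climb lies and how high it stands. Two conventions apply to the numbers that come next. The setting, unless another is named: electronic energy, B3LYP-D3(BJ)/def2-SVP, the gas phase, with a barrier measured from the complex of the two partners. Bond orders are Wiberg bond orders in the IAO basis.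

Where on the way does the transition state lie? The transition state is reached at 40% of the stretch of the path in which the bonds change. How far have the bond changes come at that spot? Judged by how far the bond changes have come at the transition state, 36% on average (under 40% early, over 60% late), the transition state is early; the per cent of the stretch says where it lies on the way, which is another measure. And how high is the top? The calculation finds a barrier of 20.9 kcal/mol above the complex of the two partners, in electronic energy at B3LYP-D3(BJ)/def2-SVP in the gas phase. Beside it stands a barrier of 24.4 kcal/mol above the complex of the two partners, in electronic energy at ωB97M-V/def2-TZVP//B3LYP-D3(BJ)/def2-SVP in the gas phase. The path runs in one stage.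

Now look at C2-C1 and N9-C8, the two new bonds. 50% into the stretch of the path in which the bonds change, the electronic energy at B3LYP-D3(BJ)/def2-SVP in the gas phase stands at 19.4 kcal/mol above the complex of the two partners; C2-C1 is 2.10 Å long (bond order 0.52), N9-C8 is 2.11 Å long (0.45). The next point again has C1 and C8 in view, with their partners C2 and N9. 99% into that stretch the energy stands at -14.7 kcal/mol; C2-C1 is 1.59 Å long (bond order 0.95), N9-C8 is 1.64 Å long (0.87). At 99% of that stretch the path is not yet at its end: the energy there lies 5.0 kcal/mol above the minimum at the product end of the path. The calculation gives a -19.7 kcal/mol reaction energy between the minima at the two ends of the path, in electronic energy at B3LYP-D3(BJ)/def2-SVP in the gas phase.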